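A: Seeing `Cc1cnno1` and `CC1=[C+]N[N-]O1`, the forecaster thought of a hydrogen moving from a ring carbon to the ring nitrogen next to it. In the labelled reaction, `Cc1o[n:5][n:4][cH:3]1>>CC1=[C+:3][NH:4][N-:5]O1`, C3-H3 breaks and N4-H3 forms.

B: And the three reacting atoms?

A: H3, C3 and N4 make a ring of three atoms at the transition state. The forecaster pictured H3 bridging the two ring atoms in a tight arrangement.

B: What did it make of the cost?

A: The forecaster reasoned that the hydrogen would pass through a point where it is properly bonded to neither atom. It expected the stabilization of the ring to be partly lost at that point. It also thought that orbital overlap along the way would be poor. The methyl group, in the forecaster's view, would be too remote from H3 to change the picture. From all this the forecaster expected a costly step.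

B: And the place of the saddle point?

A: The forecaster judged the product to be a high-energy tautomer, so it expected a transition state close to the product. It expected the breaking bond to be considerably stretched there, and it guessed that the forming bond would be somewhat the shorter of the two.

B: Then the geometry. Where do the two bonds begin and end?

A: The calculation gives C3-H3 measuring 1.09 Å at the reactant end of the path and N4-H3 measuring 1.02 Å at the product end of the path. At the saddle point it finds lengths of 1.18 Å for N4-H3 and 1.42 Å for C3-H3 at the transition state. The vibrational analysis yields a single imaginary frequency of 1798i cm-1, and the path runs in one stage.

B: How far has each bond changed there?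

A: A word on definitions: the charges are IAO charges and the bond orders are of Wiberg's kind, in the IAO basis, at B3LYP-D3(BJ)/def2-SVP. The calculation gives a bond order of 0.49 for N4-H3 at the transition state and a bond order of 0.36 for C3-H3. As an average, the two forming and breaking bonds have made 59% of their change in bond order on average.

B: Does H3 carry charge as it crosses?

A: The calculation puts 0.16 e on H3 at the reactant end of the path and 0.34 e on H3 at the transition state. For the carbon it gives -0.15 e on C3 at the reactant end of the path and -0.32 e on C3 at the transition state.

B: Now the energies. By what convention?

A: Here energies are given in electronic energy at M06-2X/def2-TZVP//B3LYP-D3(BJ)/def2-SVP in the gas phase, unless something else is named, and a barrier is counted from the minimum at the reactant end of the path. The calculation gives a barrier of 94.4 kcal/mol in electronic energy above the minimum at the reactant end of the path at M06-2X/def2-TZVP//B3LYP-D3(BJ)/def2-SVP in the gas phase.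

B: Does that depend on the functional?

A: According to the calculation, on this one geometry the barrier in electronic energy above the minimum at the reactant end of the path in the gas phase comes to 93.7 kcal/mol at B3LYP-D3(BJ)/def2-SVP, 94.3 kcal/mol at ωB97M-V/def2-TZVP and 94.4 kcal/mol at M06-2X/def2-TZVP.

B: And the far end of the path?

A: There the calculation gives a reaction energy of 47.9 kcal/mol in electronic energy between the minima at the two ends of the path at M06-2X/def2-TZVP//B3LYP-D3(BJ)/def2-SVP in the gas phase.

B: Go through the guesses one at a time. The forming bond?

A: On that distance, the blind forecast of 1.32 Å for N4-H3 at the transition state came out 0.14 Å too long, which counts as a hit.

B: The breaking bond?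

A: There the forecast of 1.38 Å for C3-H3 came out 0.04 Å too short, which counts as a hit.

B: The place of the saddle point?

A: On that, the blind forecast that the transition state would be late does not hold: the saddle point is central.

B: And the height?

A: On the energy, the blind forecast of 74.0 kcal/mol for the barrier in electronic energy above the minimum at the reactant end of the path at M06-2X/def2-TZVP//B3LYP-D3(BJ)/def2-SVP in the gas phase came out 20.4 kcal/mol too low.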